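A: On seeing `N[C:9]1=[C:7](O)C[O:3][C:4]1=O` go to `N[C:9](=[C:4]=O)[C:7]1(O)C[O:3]1`, the forecaster thought of a ring contraction. The reactant is a ring of five atoms that holds O3 between C4 and a methylene group. The product carries a ring of three atoms on C7, and C4 stands outside it.

B: Which bonds have to change for that?

A: C4-O3 breaks and C7-O3 forms. The drawn double bond C7-C9 drops to a single bond, and C4-C9 rises to a double bond. The reacting atoms O3, C4, C9 and C7 make a ring of four atoms at the transition state.

B: What did the forecaster make of the energetics?

A: The forecaster reasoned that a conjugated ring is traded for a small ring and a cumulated carbonyl. It reasoned that both changes point the same way, so the product should lie above the reactant by a wide margin.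

B: And from that, the place of the transition state?

A: The forecaster argued that a transition state on such a climb should look like the product. It expected C4-O3 to be largely broken there. It expected C7-O3 to be mostly formed, stretched only somewhat beyond its final length.

B: And the height?

A: The forecaster thought that the overlap in the tight geometry would be poor. It reasoned that the lost conjugation and the small ring would both have to be paid for, so the barrier should be very high.

B: Then the geometry. Where do the two carbon-oxygen distances start and end?

A: The calculation gives a C4-O3 distance of 1.37 Å at the reactant end of the path and a C7-O3 distance of 1.42 Å at the product end of the path. Those are the two bonded reference values.

B: And at the saddle point?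

A: There the calculation gives 1.86 Å for C7-O3 and 2.12 Å for C4-O3 at the transition state.

B: How far along is each bond in electronic terms? Say what you count with.

A: For that, the bond orders are of Wiberg's kind, in the IAO basis and the charges are IAO charges. By that count, C4-O3 stands at 77% of its change in bond order at the transition state, and C7-O3 stands at 47% of its change in bond order.

B: What about the average of the two?

A: The calculation finds that on average the two forming and breaking bonds stand at 62% of their change in bond order. As for the sequence, along the path C7-O3 lags behind C4-O3, and the path runs in one stage.

B: What happens to the carbon skeleton between them?

A: The calculation gives a bond order of 1.08 for C7-C9 at the transition state and a bond order of 1.46 for C4-C9.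

B: Does charge build up on the migrating oxygen?

A: The calculation puts -0.34 e on O3 at the reactant end of the path and -0.52 e on O3 at the transition state. For its new partner it gives 0.13 e on C7 at the reactant end of the path and 0.37 e on C7 at the transition state.

B: Now the energies. State the convention.

A: A word on that: unless something else is named, an energy here is an electronic energy at B3LYP-D3(BJ)/def2-SVP in the gas phase, and a barrier is counted from the minimum at the reactant end of the path. The calculation gives a reaction energy of 55.8 kcal/mol in electronic energy between the minima at the two ends of the path at B3LYP-D3(BJ)/def2-SVP in the gas phase.

B: And the climb to the saddle point?

A: The calculation gives a barrier of 70.6 kcal/mol in electronic energy above the minimum at the reactant end of the path at B3LYP-D3(BJ)/def2-SVP in the gas phase.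

B: Take the guesses one at a time. The forming bond?

A: On that length, the blind forecast of 1.62 Å for C7-O3 at the transition state came out 0.24 Å too short.

B: The breaking bond?

A: Here the forecast of 2.05 Å for C4-O3 came out 0.07 Å too short, which counts as a hit.

B: The place on the path?

A: On that point, the blind forecast that the transition state would be late holds: the transition state is late.

B: And the height?

A: On the barrier, the blind forecast of 58.0 kcal/mol for the barrier in electronic energy above the minimum at the reactant end of the path at B3LYP-D3(BJ)/def2-SVP in the gas phase came out 12.6 kcal/mol too low.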